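How do I read these two reactions from the drawings alone, and what does the calculation make of each?

The first reaction is drawn as `C[C:14]1=[CH:9][C:6]2(N)C[N:13]12>>C[C:14]1=[N:13]C[C:6](N)=[CH:9]1`, and the second reaction as `[H]/[N:11]=[C:3](\N)[CH:8]1C(=C)[CH:12]1[OH:7]>>C=C([CH:12]=[O:7])[CH:8]=[C:3](N)[NH2:11]`. We start from the drawings and take them one at a time, atom by atom.

Take the first reaction. Its reactant is a pair of fused rings. A four-membered ring runs through C14, C9, C6 and N13, and a three-membered ring runs through C6, N13 and an unlabelled methylene carbon. The two rings share the bond between C6 and N13. N13 is bonded to C14, C6 and the methylene carbon, and it bears no hydrogen. C14 carries a methyl group and is double-bonded to C9, a ring carbon with a hydrogen on it. C6 carries an amino group. The hydrogens of this molecule therefore sit on the methyl group, on C9, on the methylene carbon and on the amino group.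

Now the changes. C6-N13 breaks, and no bond forms in its place. C6-C9 rises to a double bond. C14-C9 drops to a single bond. C14-N13 rises to a double bond. The broken bond was the one shared by the two rings, so the product has a single five-membered ring, made of C14, N13, the methylene carbon, C6 and C9. At the end there is a carbon-nitrogen double bond that was absent at the start, and the amino group now stands on a carbon of a carbon-carbon double bond. The methyl group stays on C14, the amino group stays on C6, and every hydrogen stays on the atom that held it.

The level is ωB97M-V/def2-TZVP on geometries from B3LYP-D3(BJ)/def2-SVP in the gas phase throughout; each barrier is counted from the minimum at the reactant end of the path. A frequency calculation at B3LYP-D3(BJ)/def2-SVP gives the zero-point and thermal terms; the temperature is 298.15 K. The barrier of the first reaction, kind by kind, in kcal/mol: 7.7 (electronic energy), 6.9 (with zero-point energy), 6.7 (enthalpy), 6.9 (free energy, harmonic, 1 atm), 6.9 (free energy, low modes after Grimme, 1 M).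

Now turn to the second reaction and start afresh from its drawing. Its reactant has a three-membered ring made entirely of carbon: C8, C12 and an unlabelled carbon that carries a methylene group by a double bond outside the ring. C12 holds a hydroxy group, O7-H7, and a hydrogen. C8 holds a hydrogen and the carbon C3. C3 bears an amino group and a double bond to N11, and N11 holds a hydrogen of its own. The atoms O7, C12, C8, C3 and N11 are linked in that order.

Here one bond forms and two break. N11-H7 forms. O7-H7 breaks. C12-C8 breaks, and that opens the ring. Three other bonds change order: C12-O7 rises to a double bond, C3-C8 rises to a double bond, and C3-N11 drops to a single bond. At the transition state the reacting atoms form a ring of six atoms: H7, O7, C12, C8, C3 and N11. The product is an open chain. C12 and O7 now make an aldehyde group, C8 and C3 make a carbon-carbon double bond, and C3 carries two amino groups, one of them built on N11. The methylene group remains on its carbon.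

The two drawings have some features in common. Each reactant holds a three-membered ring, each carries an amino group, and in each a ring bond breaks. They also part in many ways. One reactant has nitrogen in its rings while the other has a ring of carbon alone, and oxygen appears in the second reaction alone. The first reaction ends with a ring and the second with an open chain. A carbon-nitrogen double bond appears in the first reaction and disappears in the second.

The second reaction's barrier in kcal/mol: electronic energy 10.0; with zero-point energy 6.5; enthalpy 6.4; free energy (harmonic, 1 atm) 6.7; free energy (low modes after Grimme, 1 M) 6.6. From 1 atm to 1 M neither free-energy barrier moves: in each reaction one species becomes one saddle point. Apart from the standard state, the last step moves the first reaction's barrier by 0.0 and the second's by -0.1 kcal/mol: the low modes' treatment after Grimme.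

With the two drawings side by side, in the second reaction a hydrogen is among the atoms whose bonds form or break, in the first reaction none is; both start from one molecule and end as one; the two are paired because their electronic barriers lie within 5.0 kcal/mol, their heavy atoms within three, they share no molecule and are not of one class. In electronic energy the second reaction's barrier is the higher by 2.3 kcal/mol; in free energy (low modes after Grimme, 1 M) the two lie within 1.0 kcal/mol of each other: the gap has closed to within that mark. Step by step, the first reaction's barrier less the second's changes by +2.7 with zero-point energy, by -0.1 on the way to enthalpy, by -0.1 on the way to free energy and by +0.1 kcal/mol in the last step: together +2.6 kcal/mol, from -2.3 kcal/mol in electronic energy to +0.3 kcal/mol in free energy (low modes after Grimme, 1 M); a plus raises the first reaction's barrier against the second's. No other step moves the gap as far as zero-point energy does; among pairs of this kind (a hydrogen at the changing bonds in one reaction alone; both from one molecule to one) chosen as this one is, computed alike, in which one step leads at all, it is that step in 74 of every 100. Adding zero-point energy moves the second reaction's barrier by -3.5 and the first reaction's by -0.8 kcal/mol: the second reaction's step is the lower.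

The O7-H7 bond that breaks in the second reaction lies in the hydroxy group on C12, a carbon of the three-membered ring as drawn. Before anything changes the first reaction has eight bonds to hydrogen as drawn, the second eight. Above 2,500 cm-1 the first reaction has eight modes in the reactant and eight at the saddle point, the second eight and seven; in both the first count equals the number of bonds to hydrogen atoms; O7-H7, the one bond to hydrogen that breaks in the second reaction, stands beside one such mode that is missing at its saddle point; the first reaction has no bond to hydrogen that breaks and keeps every such mode. The first reaction's zero-point step has 0.0 from the modes above 2,500 cm-1 and -0.8 kcal/mol from all other modes together, the second's -4.6 and +1.1 kcal/mol: the part of the modes above 2,500 cm-1 is the lower in the second reaction. In this pair, as in 79 of 100 of its kind, the lower zero-point step is that of the reaction with a hydrogen among the atoms whose bonds form or break; here every pair of the kind is counted, whichever step leads, and only the two zero-point steps are compared. The modes above 2,500 cm-1 are the stretches of the bonds to hydrogen; in the second reaction the hydrogen whose bond breaks has no such stretch at the saddle point, and that stretch's zero-point energy comes off the barrier; of the gap of 4.6 kcal/mol that the modes above 2,500 cm-1 put between the two zero-point steps, all other modes together close 1.9 kcal/mol again.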